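What exactly changes, atom by atom, between the two sides of this step?

Look first at what sits at the reacting atoms in the step as drawn, `COc1cccc([C:5]#[N+:1][O-:8])c1.C[C:7]#[CH:2]>>COc1cccc(-[c:5]2[n:1][o:8][cH:2][c:7]2C)c1`. C5 carries a benzene ring, and that ring has a methoxy group meta to C5. C7 carries a methyl group, and C2 carries one hydrogen.

The step drawn here, read from left to right, is a 1,3-dipolar cycloaddition of a nitrile oxide to an alkyne.

On the left stand two separate molecules. The first is the nitrile oxide `COc1cccc([C:5]#[N+:1][O-:8])c1`, where C5 is triple-bonded to N1, N1 has a formal positive charge and O8 a formal negative charge. The second is the alkyne `C[C:7]#[CH:2]`, with a triple bond between C7 and C2 at the end of the chain.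

Two bonds form. In the new bond C5-C7, the carbon of the nitrile oxide joins the methyl-bearing alkyne carbon. In the new bond O8-C2, the oxygen joins the alkyne carbon that bears the hydrogen. The two triple bonds are gone from the right side: written with localised double bonds, the product has a double bond at C5-N1 and another at C7-C2.

On the right stands one molecule, `COc1cccc(-[c:5]2[n:1][o:8][cH:2][c:7]2C)c1`, which has formal charges on none of its atoms. Its new five-membered ring runs C5, N1, O8, C2, C7 and closes back to C5.

Both reaction energies are differences between the separate, relaxed molecules of the two sides, product side less reactant side; throughout this class two molecules become one; geometries, harmonic frequencies and energies are all computed at B3LYP-D3(BJ)/def2-SVP in the gas phase.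

The electronic reaction energy of this step, -78.1 kcal/mol, becomes -72.9 kcal/mol with zero-point energy: the correction amounts to +5.2 kcal/mol.

The correction is a change in zero-point energy, the energy that every vibration keeps even at absolute zero: where two molecules join, part of their translation and rotation turns into new vibrations, which add to the product side's zero-point energy.

Over 22,029 computed steps of every class in which two molecules become one (up to 28 non-hydrogen atoms), the median of the corrections is +4.5 kcal/mol and four in five fall between +3.4 kcal/mol and +5.6 kcal/mol; without a class to go by, the estimate is the electronic reaction energy plus 4.5 kcal/mol, give or take 1.1 kcal/mol. That margin comes from the classes counted, most of them cycloadditions, and holds less often outside them.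

For the 231 steps counted in this class alone the correction has a median of +4.7 kcal/mol and spans +3.9 kcal/mol to +5.1 kcal/mol in four cases of five; this step lies over that range.

On a further step of the class the estimate of the reaction energy with zero-point energy is its electronic reaction energy plus 4.7 kcal/mol, give or take 0.8 kcal/mol, that range's farthest reach from its median; it is the correction's spread that the margin measures: how accurate the reaction energy is at this level is another matter.

Worked on this step, the rule by the count of molecules gives -73.6 kcal/mol; computed: -72.9 kcal/mol; 0.7 kcal/mol apart, inside the count's margin of 1.1 kcal/mol.

The class's rule, worked likewise: -78.1 kcal/mol plus 4.7 kcal/mol gives -73.4 kcal/mol, 0.5 kcal/mol from the computed -72.9 kcal/mol, inside the class's margin of 0.8 kcal/mol; of the two the class's rule lands nearer; since the class's margin is the longer side of the class's range, a step beyond the end nearer the median can still lie inside that margin.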